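The step is drawn as `c1(c2ccc(OC[CH:2]=[CH2:5])[c:9]c2n2CCCOc21)C(=O)NCC1CCN(CCCC)CC1>>C1C(CNC(c2c3n(CCCO3)c3[c:9]4c(OC[C@@H:2]4[CH2:5])ccc23)=O)CCN(C1)CCCC`. In the reactant, C9 is the benzene ring carbon with the open valence, and it lies between the carbon that carries the ether oxygen and the ring-fusion carbon that carries nitrogen. C2 is the inner alkene carbon, bonded to the methylene on that oxygen, and C5 is the terminal alkene carbon. C2-C9 is the new bond, and C5-C2 drops to a single bond. In the product, the ring closed by C2-C9 also holds the methylene, the ether oxygen and the oxygen-bearing ring carbon, and C5 carries the open valence.

What happens here is an attack of an aryl radical on an allyl group that makes a five-membered ring.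

The forecaster reasoned that an aryl radical should be very reactive because its unpaired electron occupies an orbital with substantial s character. It expected a strongly exothermic step, with a carbon-carbon single bond gained at the cost of a pi bond. The forecaster concluded that the transition state should be early, with a long forming bond. The forecaster argued that the short tether would force the allyl group to twist out of the ring plane, and it reasoned that this twist would cost some conjugation of the oxygen lone pairs with the ring. The barrier should then lie a little above that of an intermolecular addition of an aryl radical to an alkene.

The optimised structures show C2-C9 at 2.29 Å in the transition state and C2-C9 measuring 1.52 Å at the end of the path. The blind guess of 2.27 Å for C2-C9 in the transition structure is 0.02 Å shorter than the calculated value. The alkene bond appears as C5-C2 measuring 1.32 Å at the path's start, C5-C2 measuring 1.35 Å at the saddle point and C5-C2 measuring 1.49 Å at the path's end.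

How high is the climb? Gas-phase electronic energy is meant, measured from the starting minimum. The neural network potential OrbMol v2 gave both energies and geometries. This step has a barrier of 2.2 kcal/mol. The blind guess of 5.0 kcal/mol for the barrier lies 2.8 kcal/mol over the calculated value. The energy balance of the step is a reaction energy that comes to -32.5 kcal/mol from the first minimum to the last. The path began from one starting conformer. The potential imitates ωB97M-V in def2-TZVPD.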